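Student: What changes, bond by bond, when these two molecules trade hydrogens in two computed steps, and how high do the saddle points stand?

Tutor: Let us begin with the drawing and leave the energies for the end. The starting side is `[H]/N=N\C` beside `CC(C)C`. With labels on the reacting atoms they read `[H]/[N:4]=[N:10]\C` and `C[CH:8](C)[CH3:1]`. The nitrogen molecule has a nitrogen-nitrogen double bond. N4 carries one hydrogen and N10 carries a methyl group. Its partner is a branched alkane. C8 bears Ha and three methyl groups, and C1 is the carbon of one of those methyl groups, with H1 on it. The two hydrogens stand on neighbouring carbons, and the two nitrogens are neighbours as well. In step 1 N10-Ha and N4-H1 form and Ha-C8 and H1-C1 break. Name the atoms in turn: N10, Ha, C8, C1, H1, N4. At the saddle point these reacting atoms form a ring of six atoms.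

Now set the product side next to the reactant side: `C=C(C)C` and `CNN`, with labels `C[C:8](C)=[CH2:1]` and `C[NH:10][NH2:4]`. In the drawings C8-C1 rises to a double bond and N10-N4 drops to a single bond. The hydrocarbon is an alkene, with two methyl groups on C8 and a methylene group at C1. In the nitrogen molecule N10 holds its methyl group and Ha, and N4 holds two hydrogens, one of them the former H1.

How far has each of the four bonds to hydrogen changed in the one picture at the saddle point? A word on terms is needed here: by bond order is meant the Wiberg bond order in the IAO basis, by charge the IAO charge, at B3LYP-D3(BJ)/def2-SVP on the data set's geometries. The optimised structure has 1.16 Å for N10-Ha and 1.42 Å for N4-H1 and 1.52 Å for Ha-C8 and 1.28 Å for H1-C1 at the saddle point of step 1. For the two bonds of Ha the calculation finds a bond order of 0.63 for N10-Ha and a bond order of 0.28 for Ha-C8. For the two bonds of H1 there are a bond order of 0.37 for N4-H1 and a bond order of 0.57 for H1-C1. The two bonds between heavy atoms in the ring show a bond order of 1.27 for C8-C1 and a bond order of 1.32 for N10-N4.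

Next, the alkene and its nitrogen partner are read as a reactant side of their own.

Labels run through the whole chain; which of several like atoms carries a label into the next step is our convention and no finding.

By these labels the side is `C[C:8](C)=[CH2:1]` with `[CH3:11][NH:10][NH2:4]`. Look at the nitrogen molecule. N10 bears Ha, and next to it stands the methyl carbon C11, which bears H11. Here too the two hydrogens stand on neighbouring atoms, this time a nitrogen and a carbon. The alkene offers the two carbons of its double bond, C8 and C1. In step 2 C8-H11 and C1-Ha form and H11-C11 and Ha-N10 break. Name the atoms in turn: C8, H11, C11, N10, Ha, C1. At this saddle point too the reacting atoms form a ring of six atoms.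

The product side is `CC(C)C` and `C=NN`, with labels `C[CH:8](C)[CH3:1]` and `[NH2:4][N:10]=[CH2:11]`. In the drawings C11-N10 rises to a double bond and C8-C1 drops to a single bond. The hydrocarbon is a branched alkane, with the former H11 on C8 and Ha on C1. The nitrogen molecule has a carbon-nitrogen double bond from the methylene carbon C11 to N10, and N4 is an amino group with two hydrogens.

What does the picture at the saddle point of this step show? Its geometry has 1.54 Å for C8-H11 and 1.29 Å for C1-Ha and 1.25 Å for H11-C11 and 1.40 Å for Ha-N10 at the saddle point of step 2. The two forming bonds come out with a bond order of 0.31 for C8-H11 and a bond order of 0.54 for C1-Ha. The two breaking bonds have a bond order of 0.63 for H11-C11 and a bond order of 0.39 for Ha-N10. The heavy-atom bonds of the ring show a bond order of 1.28 for C11-N10 and a bond order of 1.30 for C8-C1.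

From the first structure to the last, by the labels: N4-H1, C8-H11 and C1-Ha are there at the end and were not at the start; Ha-C8, H1-C1 and H11-C11 were there at the start and are not at the end; N10-Ha forms and breaks again on the way.

That was the chemistry. What remains open is your other question. How high does each saddle point stand, and where does each product side lie?

All energies here are electronic energies, without zero-point or thermal corrections, at B3LYP-D3/TZVP in the gas phase; a barrier counts from the side before its step, each molecule optimised on its own.

The energies are the RGD1 data set's own, at B3LYP-D3/TZVP; the set tied each saddle point to its reaction by a trained classifier and reports no path followed from any of them at a DFT level; bond orders and charges are ours, at B3LYP-D3(BJ)/def2-SVP on its geometries.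

The numbers do not say that a molecule would take this road: the data set holds each step as an entry of its own, and the joining is ours: one entry's product side is the next entry's reactant side, and its energies in the two entries agree within 0.05 kcal/mol.

Step by step, in kcal/mol from the starting molecules, a minus sign for below: barrier 42.0, saddle point 42.0, products 2.0; barrier 39.6, saddle point 41.6, products -8.7.

Take one of these heights and see how it is made: the products of step 1 lie 2.0 kcal/mol above the starting molecules; step 2's barrier is 39.6 kcal/mol; so its saddle point lies 41.6 kcal/mol above the starting molecules. Looking for the top, the highest point of this chain is the saddle point of step 1, 42.0 kcal/mol above the starting molecules. Next to that number belongs the rise, and the largest rise from a point of this chain to a later saddle point is 42.0 kcal/mol, from the starting molecules to the saddle point of step 1. As for the closing side, this chain ends 8.7 kcal/mol below the starting molecules. And on setting the two barriers side by side: step 1's barrier, 42.0 kcal/mol, is the largest, but step 2's, 39.6 kcal/mol, lies within 3.0 kcal/mol of it: no step of this chain is called the slowest.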